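The forecaster thought at once of a small ring coming open. The reactant `CN(C)C(=O)[C:2]1(C)[O:6][NH:5]1` carries a three-membered ring made of C2, N5 and O6. C2 also bears a methyl group and the carbonyl carbon of a dimethylamide group. In the product `CN(C)/C([O-])=[C:2](/C)[NH+:5]=[O:6]` the ring is gone. As drawn, C2-O6 breaks, N5 has a formal positive charge, and the former carbonyl oxygen has a formal negative one. Nothing else is made or broken in the drawing.

What would one have to know to guess the barrier? The forecaster reasoned that opening the small ring should make the carbon-oxygen bond cheaper to break than an ordinary one. It reasoned also that separating charge with no surroundings to steady it should make the step costly. Weighing both, the forecaster expected a barrier that would be hard to cross. The forecaster assumed that the open, charge-separated form would lie above the closed ring. From that the forecaster inferred that the transition state would look like the product. It thought that the breaking bond would by then be stretched a good way beyond its starting length.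

Now to the calculation, one question at a time. Is the stationary point a true saddle point? The optimised structure has a single imaginary frequency of 712i cm-1, and the reacting atoms form a ring of three atoms there. Does the opening run in parts or at a stroke? On this, along the path the bonds change in one stage.

How long is the breaking bond at each place? The closed ring begins with a C2-O6 distance of 1.40 Å at the reactant end of the path. The saddle point shows a C2-O6 distance of 1.99 Å at the transition state. On this stretched bond, the forecast of 2.05 Å for C2-O6 is 0.06 Å longer than the calculated value and counts as a hit.

A length alone does not tell how much bonding is left, and a scale has to be fixed for that. Throughout, the charges are IAO charges and the bond orders are of Wiberg's kind, in the IAO basis, at B3LYP-D3(BJ)/def2-SVP. On that scale the saddle point has C2-O6 with a bond order of 0.42 at the transition state. The other two ring bonds are there as N5-O6 with a bond order of 1.03 and C2-N5 with a bond order of 1.32. Where does the electron density go while the ring opens? The departing oxygen is found as O6 with a charge of -0.33 e at the reactant end of the path and as O6 with a charge of -0.51 e at the transition state. The carbon it leaves is found as C2 with a charge of 0.28 e at the reactant end of the path and as C2 with a charge of 0.28 e at the transition state.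

How far along its own change is the breaking bond? By the computed bond orders, C2-O6 stands at 89% of its change in bond order. As to where the saddle point lies on the path, the blind forecast that the transition state would be late holds: the transition state is late.

Only the energies remain, and they need a convention. For what comes next, the level is M06-2X/def2-TZVP//B3LYP-D3(BJ)/def2-SVP in the gas phase and the energies are given in electronic energy, unless something else is named; a barrier is counted from the minimum at the reactant end of the path. What do the two ends of the path differ by? Between ring and open chain the calculation finds a reaction energy of -5.5 kcal/mol in electronic energy between the minima at the two ends of the path at M06-2X/def2-TZVP//B3LYP-D3(BJ)/def2-SVP in the gas phase. At this level, the forecaster's assumption that the open form would lie above the closed ring does not hold. How much does the height of the saddle point depend on the method? On the geometries' own method there is a 39.0 kcal/mol barrier in electronic energy above the minimum at the reactant end of the path at B3LYP-D3(BJ)/def2-SVP in the gas phase. A second functional yields a 43.1 kcal/mol barrier in electronic energy above the minimum at the reactant end of the path at ωB97M-V/def2-TZVP//B3LYP-D3(BJ)/def2-SVP in the gas phase. The third answer is a 47.1 kcal/mol barrier in electronic energy above the minimum at the reactant end of the path at M06-2X/def2-TZVP//B3LYP-D3(BJ)/def2-SVP in the gas phase. The blind forecast of 38.0 kcal/mol for the barrier in electronic energy above the minimum at the reactant end of the path at M06-2X/def2-TZVP//B3LYP-D3(BJ)/def2-SVP in the gas phase lies 9.1 kcal/mol under the calculated value.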